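I begin with the drawing, `Br[C:5]([CH:3]=[CH2:9])=[CH2:6].Clc1ccccc1[CH:8]=[O:4]>>Clc1ccccc1[C@H:8]1[CH2:6][C:5](Br)=[CH:3][CH2:9][O:4]1`. C5 carries the bromine. It is double-bonded to the methylene end C6 and single-bonded to C3, and C3 is double-bonded to the other methylene end, C9. So C3, C6 and C9 bear only hydrogen, and the bromine stands right next to C6. C8 is the aldehyde carbon, double-bonded to O4. It bears a benzene ring, and the chlorine sits on the ring carbon next to the one attached to C8.

Now I read the bonds. Two bonds form: C6-C8 and C9-O4. C8-O4 drops to a single bond. C6-C5 drops to a single bond, and so does C3-C9. C5-C3 rises to a double bond. The bromine stays on C5 and the chlorinated benzene ring stays on C8. The product holds a ring of six atoms: O4, C8, C6, C5, C3 and C9.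

The step drawn here, read from left to right, is a hetero-Diels-Alder reaction of a diene with a heterodienophile.

At the saddle point the reacting atoms form a ring of six atoms, and the shape is endo. I treat that saddle point as one fixed structure. It was optimised at B3LYP-D3(BJ)/def2-SVP, along with the minima on both sides. Every other level is a single point on those geometries. Three questions are open. What does each other level do to the barrier? How high is the barrier at each level? What reaction energy does each level give?

Here the level is B3LYP-D3(BJ)/def2-SVP in the gas phase, energies are told in electronic energy and a barrier is measured from the separated molecules, save where something else is named.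

I take the shifts now, one at a time. The dispersion term of the geometry's own level comes up straight away: at B3LYP-D3(BJ)/def2-SVP, in electronic energy, the D3(BJ) dispersion term lowers the barrier, counted from the separated molecules, by 11.9 kcal/mol. Next I keep one functional and take its two basis sets in turn. In electronic energy in the gas phase, the change from B3LYP-D3(BJ)/def2-SVP to M06-2X/6-31G(d)//B3LYP-D3(BJ)/def2-SVP raises the barrier, counted from the separated molecules, by 2.4 kcal/mol. In electronic energy in the gas phase, the change from B3LYP-D3(BJ)/def2-SVP to M06-2X/def2-TZVP//B3LYP-D3(BJ)/def2-SVP raises the barrier, counted from the separated molecules, by 5.5 kcal/mol. Another functional is next on my list. In electronic energy in the gas phase, the change from B3LYP-D3(BJ)/def2-SVP to PBE0-D3(BJ)/def2-TZVP//B3LYP-D3(BJ)/def2-SVP moves the barrier, counted from the separated molecules, by 1.0 kcal/mol: the two values count as about the same. One name remains. In electronic energy in the gas phase, the change from B3LYP-D3(BJ)/def2-SVP to ωB97M-V/def2-TZVP//B3LYP-D3(BJ)/def2-SVP raises the barrier, counted from the separated molecules, by 5.6 kcal/mol.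

Those were the shifts. Now I write down the barriers themselves, in the same order of levels: with the saddle point and the minima on both sides kept as optimised at B3LYP-D3(BJ)/def2-SVP, the barrier in electronic energy above the separated molecules in the gas phase comes to 15.7 kcal/mol at B3LYP-D3(BJ)/def2-SVP, 27.6 kcal/mol at B3LYP/def2-SVP, 18.1 kcal/mol at M06-2X/6-31G(d), 21.2 kcal/mol at M06-2X/def2-TZVP, 16.7 kcal/mol at PBE0-D3(BJ)/def2-TZVP and 21.3 kcal/mol at ωB97M-V/def2-TZVP.

One number per level remains, the reaction energy, and I keep the same order. I start my column with a reaction energy that comes to -26.4 kcal/mol in electronic energy between the separate, relaxed molecules of the two sides at B3LYP-D3(BJ)/def2-SVP in the gas phase. Under it I write a reaction energy that comes to -19.5 kcal/mol in electronic energy between the separate, relaxed molecules of the two sides at B3LYP/def2-SVP//B3LYP-D3(BJ)/def2-SVP in the gas phase. Then I note a reaction energy that comes to -32.8 kcal/mol in electronic energy between the separate, relaxed molecules of the two sides at M06-2X/6-31G(d)//B3LYP-D3(BJ)/def2-SVP in the gas phase. The next line holds a reaction energy that comes to -27.9 kcal/mol in electronic energy between the separate, relaxed molecules of the two sides at M06-2X/def2-TZVP//B3LYP-D3(BJ)/def2-SVP in the gas phase. Beside those I set a reaction energy that comes to -30.3 kcal/mol in electronic energy between the separate, relaxed molecules of the two sides at PBE0-D3(BJ)/def2-TZVP//B3LYP-D3(BJ)/def2-SVP in the gas phase. I close the column with a reaction energy that comes to -27.9 kcal/mol in electronic energy between the separate, relaxed molecules of the two sides at ωB97M-V/def2-TZVP//B3LYP-D3(BJ)/def2-SVP in the gas phase.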